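`COC(=O)[C:8](C)=[N+:5]=[N-:6].FC(F)(F)[C:3]#[CH:1]`

What happens at C8-C3, N6-C1, C8-N5 and C3-C1 in `COC(=O)[C:8](C)=[N+:5]=[N-:6].FC(F)(F)[C:3]#[CH:1]>>COC(=O)[C@:8]1(C)[N:5]=[N:6][CH:1]=[C:3]1C(F)(F)F`, and how large is the barrier of this step in two kinds of calculation?

As drawn, from left to right, this step is a 1,3-dipolar cycloaddition of a diazo compound to an alkyne.

Two new bonds form, C8-C3 and N6-C1, and no drawn bond is lost outright. C8-N5 drops to a single bond. C3-C1, a triple bond in the alkyne, becomes a double bond. N5-N6 is drawn as a double bond on both sides of the arrow.

One reactant, `COC(=O)[C:8](C)=[N+:5]=[N-:6]`, is a diazo ester. Its C8 carries a methyl group and a methyl ester group, joined through the carbonyl carbon, and is doubly bonded to N5. C8 bears no hydrogen. N5 has the formal positive charge, and N6, the terminal nitrogen, has the formal negative charge. The other reactant, `[CH:1]#[C:3]C(F)(F)F`, is a terminal alkyne: C1 bears its one hydrogen and C3 bears the trifluoromethyl group.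

The new bonds pair the two reactants in one particular way. The diazo carbon C8 joins the alkyne carbon that holds the trifluoromethyl group, and the terminal nitrogen N6 joins the alkyne carbon that holds the hydrogen.

The product, `COC(=O)[C@:8]1(C)[N:5]=[N:6][CH:1]=[C:3]1C(F)(F)F`, contains a new ring of five atoms. C8 now bears four different partners, namely the methyl group, the ester group, N5 and C3, and it is drawn as a stereocentre of one configuration. The formal charges on N5 and N6 are gone.

Gas phase, electronic energies, barriers from the separated molecules; the geometries come from B3LYP-D3(BJ)/def2-SVP. This step's barrier reads 16.8 kcal/mol at B3LYP/def2-SVP and 8.8 kcal/mol at B3LYP-D3(BJ)/def2-SVP, a move by -8.0 kcal/mol. That move has a median of -7.9 kcal/mol in its class (226 steps computed alike) and runs from -9.7 kcal/mol to -6.2 kcal/mol in eight of ten: this step lies inside that span. In eight of ten or more of these steps the class's median, added to the barrier at B3LYP/def2-SVP, gave the barrier at B3LYP-D3(BJ)/def2-SVP to within 1.8 kcal/mol: on a next step of the class computed alike allow for that much. This step's own sum, 8.9 kcal/mol, misses its barrier at B3LYP-D3(BJ)/def2-SVP by 0.1 kcal/mol: within the allowance.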